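`COC(=O)[C@@:3]12[C@@H](C)[C@H](CO)[C@@H:2]([CH:8]=[CH:7]1)[O:6][C:9]2=O`

Which bonds change when this bicyclic adduct gives up carbon dioxide, and how high is the barrier of that step?

As drawn, the methyl ester group sits on C3 and its saturated ring neighbour bears a methyl group, while C2 holds one hydrogen and its saturated ring neighbour bears a hydroxymethyl group, in the reaction `COC(=O)[C@@:3]12[C@@H](C)[C@H](CO)[C@@H:2]([CH:8]=[CH:7]1)[O:6][C:9]2=O>>COC(=O)[C:3]1=[CH:7][CH:8]=[CH:2][C@@H](CO)[C@@H]1C.O=[C:9]=[O:6]`.

As drawn, from left to right, this step is a retro-Diels-Alder loss of carbon dioxide from the bicyclic adduct of a 2-pyrone and an alkene.

C3 and C2 are the bridgeheads of the reactant, and three two-atom bridges join them: C7 and C8, with a double bond between them; C9 and O6, where C9 also bears a carbonyl oxygen; and the two saturated carbons just named. Two bonds break: C3-C9 and C2-O6. C9 leaves with O6 and its carbonyl oxygen in carbon dioxide, and O6-C9 rises to a double bond. In the carbon ring, C3-C7 rises to a double bond, C8-C2 rises to a double bond, and C7-C8 drops to a single bond. That ring holds six carbons, and its two double bonds are conjugated through C7-C8, with the ester group on C3 at one end of the diene. C3 and C2 are stereocentres in the reactant and doubly bonded carbons in the product.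

Each barrier stands above the reactant at its lowest located minimum; barriers are told in electronic energy, at B3LYP-D3(BJ)/def2-SVP; nothing was optimised in a solvent model: the gas-phase geometries are kept, and the energy in such a model is computed on them as they are. This step's barrier is 28.3 kcal/mol in the gas phase and 27.4 kcal/mol in a conductor-like polarizable continuum model of toluene; the shift with the change of medium is -0.9 kcal/mol. Taking the 400 counted steps of the class together, the median of the shifts is -0.9 kcal/mol, and -1.2 kcal/mol to -0.3 kcal/mol is the span of eight in ten; this step is one of the counted; it lies within that span. When a further step of the class is taken up, the class's rule gives that step's barrier in the conductor-like model of toluene as the one in the gas phase less 0.9 kcal/mol, plus or minus 0.6 kcal/mol, the span's greatest distance from the median; the margin is as wide as the shift scatters in the class and says nothing of a model's accuracy; more than half of the median shift is margin here (0.6 kcal/mol of 0.9 kcal/mol): the direction carries to a further step, the size much less so. For the step at hand, 28.3 kcal/mol less 0.9 kcal/mol gives 27.4 kcal/mol, the very value computed in the conductor-like model of toluene, to the tenth; without the 0.9 kcal/mol of the rule the gap is 0.9 kcal/mol. This step's gas-phase barrier is better taken from ωB97M-V/def2-TZVP, which on the same geometries gives 36.2 kcal/mol.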